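Start with what sits where: `COC(=O)C[N+:6](=[CH2:4])[O-:9].CO/[CH:7]=[CH:1]/C#N>>COC(=O)C[N:6]1[CH2:4][C@H:7](OC)[C@@H:1](C#N)[O:9]1`. In the nitrone, N6 carries the formal positive charge and O9, bonded to it, the formal negative one. C4 is a bare methylene end, double bonded to N6. N6 also holds the side chain, a methylene carbon leading to the methyl ester group. In the alkene, C7 bears the methoxy group and C1 bears the cyano group, and C7 is double bonded to C1.

As drawn, from left to right, this step is a 1,3-dipolar cycloaddition of a nitrone to an alkene.

Two bonds form: C4-C7 and O9-C1. C4-N6 drops to a single bond. C7-C1 drops to a single bond. Walking round the new skeleton in the drawn product, the atoms run N6, C4, C7, C1, O9 and back to N6. The product `COC(=O)C[N:6]1[CH2:4][C@H:7](OC)[C@@H:1](C#N)[O:9]1` has a ring of five atoms, with the ester side chain still on the ring nitrogen. The methoxy group stays on C7 and the cyano group stays on C1, and each of those two carbons is a stereocentre as drawn. The transition state on this path is endo, with the cyano group as the reference group.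

Conventions for the rest of these notes: unless the sentence names something else, read every energy as electronic energy at B3LYP-D3(BJ)/def2-SVP in the gas phase and every barrier as measured from the complex of the two partners. For the bonds, bond orders are Wiberg bond orders in the IAO basis and charges are IAO charges.

Atoms to watch along the path: C4 with C7, and O9 with C1. Taking those two pairs, once 1% of the stretch of the path in which the bonds change lies behind, the electronic energy at B3LYP-D3(BJ)/def2-SVP in the gas phase has come to 6.5 kcal/mol above the complex of the two partners; C4-C7 measures 2.62 Å (bond order 0.06), O9-C1 measures 2.57 Å (0.04).

How high is the saddle point? The calculation gives a barrier of 21.1 kcal/mol at B3LYP-D3(BJ)/def2-SVP in the gas phase, in electronic energy, above the complex of the two partners. Beside it stands a barrier of 25.1 kcal/mol at ωB97M-V/def2-TZVP//B3LYP-D3(BJ)/def2-SVP in the gas phase, in electronic energy, above the complex of the two partners.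

Where does the transition state lie on the way? 48% of the stretch of the path in which the bonds change lies before the transition state. The other gauge goes by the forming bonds: the two forming bonds have made 43% of their change in bond order at the transition state, on average: by that measure (under 40% early, over 60% late) it is central; where it lies on the way, in per cent of the stretch, is another measure.

Do C4-C7 and O9-C1 change together or one after the other? Along the path O9-C1 lags behind C4-C7. In numbers, C4-C7 is half changed at 46% of the stretch of the path in which the bonds change, while O9-C1 is half changed at 64% of that stretch. At the saddle point, at the transition state, C4-C7 is further along than O9-C1. The path has a single stage.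

Now the other side of the saddle point, with C4-C7 and O9-C1 again in view. Once 96% of the stretch of the path in which the bonds change lies behind, the electronic energy at B3LYP-D3(BJ)/def2-SVP in the gas phase has come to 0.3 kcal/mol below the complex of the two partners; C4-C7 measures 1.58 Å (bond order 0.93), O9-C1 measures 1.61 Å (0.83). At 96% of that stretch the path is not yet at its end: the energy there lies 7.8 kcal/mol above the minimum at the product end of the path. Overall the step has a reaction energy of -8.1 kcal/mol at B3LYP-D3(BJ)/def2-SVP in the gas phase, in electronic energy, between the minima at the two ends of the path.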